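Which bonds have to change here, and how far apart do two kinds of calculation put the barrier?

Take the bonds to be made and broken from the reaction as drawn, `CC/[CH:2]=[CH:8]/C(=[OH+])[C:7](C(F)(F)F)=[CH2:4]>>CC[C@@H:2]1[CH2:4][C+:7](C(F)(F)F)C(O)=[CH:8]1`. The step drawn here, read from left to right, is a Nazarov cyclisation. One new bond forms, C4-C2. The two alkene bonds stay in the molecule as single bonds: C4-C7 drops to a single bond, and C8-C2 drops to a single bond. The carbon-oxygen bond also drops to a single bond, and the bond from its carbon to C8 rises to a double bond.

Now look at what carries those atoms. The reactant is a cation, a ketone protonated on its oxygen, and the formal positive charge stands on that oxygen. The carbon bearing the oxygen, call it the central carbon, holds two alkenyl arms. In one arm, C8 is attached to the central carbon and carries one hydrogen, and it is joined by a double bond to C2, the outer end, which carries one hydrogen and an ethyl group. The ethyl group and the central carbon lie trans across that double bond as drawn. In the other arm, C7 is attached to the central carbon and bears the trifluoromethyl group, and it is joined by a double bond to C4, a methylene end with two hydrogens.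

C2 and C4 are thus the outer ends of the two arms, and C4-C2 closes a five-membered ring of C2, C4, C7, the central carbon and C8. What is new in the product is that ring, a stereocentre at C2, the formal positive charge on C7, a hydroxyl group on the central carbon, and a double bond from the central carbon to C8.

On geometries from B3LYP-D3(BJ)/def2-SVP throughout: electronic energies in the gas phase, with barriers from the reactant at its lowest located minimum. The barrier of this step: 24.8 kcal/mol at B3LYP/def2-SVP; 23.2 kcal/mol at B3LYP-D3(BJ)/def2-SVP; the move, -1.6 kcal/mol. Of its class 130 steps are computed alike: for them that move has a median of -1.5 kcal/mol, and eight of ten lie between -2.3 kcal/mol and -0.6 kcal/mol: this step lies inside that span. A next step of this class computed alike: its barrier at B3LYP/def2-SVP plus the class's median, give or take 0.9 kcal/mol, is what to expect at B3LYP-D3(BJ)/def2-SVP: it held in eight of ten or more of these steps. For this step the sum is 23.3 kcal/mol and the barrier at B3LYP-D3(BJ)/def2-SVP 23.2 kcal/mol: 0.1 kcal/mol apart, within the allowance; taken as it is, the barrier at B3LYP/def2-SVP misses that at B3LYP-D3(BJ)/def2-SVP by 1.6 kcal/mol; this step is one of the 130 steps counted.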